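`Clc1cccc([C@H:5]2[CH:1]=[CH:7][O:4]2)c1`

Which groups sit on the reacting atoms? C5 carries one hydrogen and a phenyl ring with a chlorine atom in the meta position relative to C5. The chlorine stands two ring bonds away from the phenyl carbon that is joined to C5. C1 and C7 each carry one hydrogen and no further group. O4 carries no substituent: both of its bonds belong to the ring in which it sits.

How is the step drawn? With its labels, it runs `Clc1cccc([C@H:5]2[CH:1]=[CH:7][O:4]2)c1>>Clc1cccc(/[CH:5]=[CH:1]/[CH:7]=[O:4])c1`.

What are the two molecules? The reactant `Clc1cccc([C@H:5]2[CH:1]=[CH:7][O:4]2)c1` holds a four-membered ring of three carbons and one oxygen. Going round that ring, C5 is joined to C1, C1 to C7 by a double bond, C7 to O4, and O4 back to C5. C5 is the one ring carbon with four single bonds, and it is drawn with a defined configuration. The product `[O:4]=[CH:7]/[CH:1]=[CH:5]/c1cccc(Cl)c1` is an open chain, an unsaturated aldehyde. The phenyl ring with its chlorine stands on C5, C5 is double-bonded to C1, C1 is joined to C7, and C7 is the aldehyde carbon with O4 as its oxygen. The two molecules are isomers: no atom enters or leaves.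

The step drawn here, read from left to right, is a four-electron ring opening of a 2H-oxete.

Which bonds change? O4-C5 breaks, and it is the one bond that breaks. No bond forms between atoms that were unbonded in the reactant. O4-C7 rises to a double bond. C1-C5 rises to a double bond. C7-C1 drops to a single bond.

What becomes of each reacting atom? O4 goes from two single bonds to one double bond and ends as the aldehyde oxygen. C5 loses its defined configuration and keeps its hydrogen and its phenyl ring. In the product, the double bond at C5 stands directly on the phenyl ring, and C1 and C7 keep their hydrogens. The chain then has two double bonds joined through C7-C1.

How far along its path does the saddle point of this step lie, and where does it stand among the steps of its class?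

At B3LYP-D3(BJ)/def2-SVP in the gas phase: electronic energies, counted from the minimum at the reactant end of the path; a bond's progress is the share made of its change in Wiberg bond order between the path's two ends.

17.1 kcal/mol is the barrier, -32.9 kcal/mol the reaction energy.

The saddle point in numbers: O4-C5 1.97 Å (bond order 0.51).

There the breaking bond has come 48% of its way; in its class, 209 steps computed alike, the median is 48% and eight of ten lie between 45% and 57%: this step lies inside that span.

Cut in two at their median reaction energy, -27.6 kcal/mol, these steps part so: the more downhill half has its saddle points at a median of 48%, the other half at 50%: 2 points apart, the more downhill half the less far along, but step by step the tie is weak (a correlation of +0.23 between reaction energy and progress; under +0.50): in this class the two halves do not part clearly; this step is of the more downhill half.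

Three classes computed alike, in the order of their median reaction energies, each with that median and with the median of how far the bonds have come at its saddle points: 158 steps of the kind a 1,3-dipolar cycloaddition of an azimine to an alkyne: -51.5 kcal/mol, 30%; this step's own class, 209 steps: -27.6 kcal/mol, 48%; 32 steps of the kind a [2+2] cycloreversion of a cyclobutanone to a ketene and an alkene: +22.7 kcal/mol, 52%.

Within 9 points of the median of this step's class: there lie eight of ten or more of its steps, and so much a next step of the class has to allow for.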